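Notes to self on this step. Start at the reactant end of the path, where no bond has begun to change and there are still two molecules: `COC(=O)[c:7]1c(=O)o[cH:5][cH:9][cH:1]1.C/[CH:6]=[CH:8]/C(F)(F)F>>COC(=O)[C@:7]12C(=O)O[C@H:5]([CH:9]=[CH:1]1)[C@@H:6](C)[C@@H:8]2C(F)(F)F`. The step drawn here, read from left to right, is a Diels-Alder reaction of a 2-pyrone with an alkene.

Left molecule: the pyrone, a six-membered ring of five carbons and one oxygen, with a carbonyl carbon bonded to that oxygen. Walking round the ring from the oxygen the other way gives C5, C9, C1, C7, and then the carbonyl carbon again. Read with double bonds at C7-C1 and C9-C5, these four labelled carbons are the diene part, and C1-C9 is the single bond in its middle. The diene ends are C7 and C5, and they carry different things. C7 has no hydrogen: it bears the methyl ester group and sits next to the ring carbonyl carbon. C5 bears one hydrogen and is bonded to the ring oxygen. C1 and C9 bear one hydrogen each.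

Right molecule: the alkene, a four-carbon chain with its double bond at C8-C6. C6 bears the methyl group and C8 the trifluoromethyl group, and each also has one hydrogen.

Now the bonds. Two bonds form, C7-C8 and C5-C6. The ester-bearing end of the diene is joined to the carbon with the trifluoromethyl group, and the end next to the ring oxygen is joined to the carbon with the methyl group. Nothing breaks as drawn. C7-C1 drops to a single bond, C9-C5 drops to a single bond, and C8-C6 drops to a single bond, while C1-C9 rises to a double bond.

The product is bicyclic. C7 and C5 are the bridgeheads, linked by three bridges of two atoms each: C1 and C9 with the new double bond, C8 and C6 from the alkene, and the carbonyl carbon with the ring oxygen. C7 now has four carbon neighbours: the ester carbon, the ring carbonyl carbon, C1 and C8. The ester and trifluoromethyl groups stand on neighbouring carbons, C7 and C8. The methyl group on C6 stands next to C5, which keeps its oxygen and its hydrogen. C5, C6, C7 and C8 are all stereocentres, and the product is drawn as one stereoisomer.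

At B3LYP-D3(BJ)/def2-SVP in the gas phase: electronic energies, counted from the complex of the two partners; a bond's progress is the share made of its change in Wiberg bond order between the path's two ends. The barrier comes to 25.7 kcal/mol, the reaction energy to -16.8 kcal/mol. The saddle point has C7-C8 at 2.30 Å (bond order 0.34) and C5-C6 at 2.12 Å (bond order 0.42). At the saddle point the two forming bonds have come 40% of their way on the mean; its class, 181 steps computed alike, has a median of 40%, with eight of ten from 37% to 43%: this step lies inside that span. These steps split at their median reaction energy, -14.4 kcal/mol: the more downhill half has its saddle points at a median of 40%, the other half at 41%: within a point of each other: in this class the two halves do not part; this step is of the more downhill half. Three classes computed alike, in the order of their median reaction energies, each with that median and with the median of how far the bonds have come at its saddle points: a [4+2] cycloaddition of an alpha-oxoketene with an alkyne to a 4H-pyran-4-one, 292 steps: -58.4 kcal/mol, 24%; this step's class, 181 steps: -14.4 kcal/mol, 40%; a [1,7]-sigmatropic hydrogen shift, 381 steps: -0.7 kcal/mol, 50%. In this step's class the bonds have come within 3 points of the class's median in eight of ten or more of the steps: so much to allow for on a next step of the class. At the more reliable ωB97M-V/def2-TZVP the median reaction energy for this step's class would be about -21 kcal/mol in place of -14.4 kcal/mol.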